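A: The step as drawn is `COC(=O)[C@:9]12[CH:3]=[CH:10][C@H:2]([C:7](=O)[O:8]1)[C:5](C)=[CH:6]2>>COC(=O)[c:9]1[cH:3][cH:10][cH:2][c:5](C)[cH:6]1.O=[C:7]=[O:8]`. The forecaster thought that the six-membered carbocycle would become a benzene ring, and it reasoned that this gain should make the whole step strongly downhill.

B: What class is it, as drawn?

A: As drawn, from left to right, this step is a retro-Diels-Alder loss of carbon dioxide from the bicyclic adduct of a 2-pyrone and an alkyne.

B: Which bonds change by the drawing?

A: C2-C7 breaks and C9-O8 breaks, and C7 and O8 leave in carbon dioxide. C9 carries the ester group, and C5 carries the methyl group.

B: Where on the path did the forecaster put the saddle?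

A: The forecaster reasoned that so strong a driving force should bring the saddle early on the path.

B: And the height of the climb?

A: The forecaster reasoned that the new benzene ring should ease the climb. It also argued that two single bonds must partly break before that gain arrives, and that this should still cost energy at the saddle.

B: Were the two bonds equal in that reasoning?

A: The forecaster judged that they should differ. It reasoned that a carbon-oxygen single bond should be weaker than a carbon-carbon bond (mistaken as a general rule, since the carbon-oxygen bond is typically about as strong or slightly stronger), and that the ester group on C9 should help as that bond loosens. C9-O8 was expected to be the longer of the two at the saddle, with C2-C7 stretched somewhat less.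

B: Now to the calculation. On what footing do the energies stand?

A: The level is B3LYP-D3(BJ)/def2-TZVP//B3LYP-D3(BJ)/def2-SVP in the gas phase and the energies are given in electronic energy, unless something else is named; a barrier is counted from the reactant at its lowest located minimum.

B: What does the whole step come to?

A: For the two sides the calculation has a reaction energy in electronic energy between the separate, relaxed molecules of the two sides at B3LYP-D3(BJ)/def2-TZVP//B3LYP-D3(BJ)/def2-SVP in the gas phase that comes to -57.9 kcal/mol.

B: How high is the climb?

A: The calculation gives a barrier of 10.1 kcal/mol in electronic energy above the reactant at its lowest located minimum at B3LYP-D3(BJ)/def2-TZVP//B3LYP-D3(BJ)/def2-SVP in the gas phase. The blind forecast of 27.0 kcal/mol for the barrier in electronic energy above the reactant at its lowest located minimum at B3LYP-D3(BJ)/def2-TZVP//B3LYP-D3(BJ)/def2-SVP in the gas phase was 16.9 kcal/mol too high.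

B: Take the geometry next, with C2-C7.

A: Along the path there is C2-C7 measuring 1.55 Å at the reactant end of the path, then C2-C7 measuring 1.70 Å at the transition state. The forecast of 2.10 Å for C2-C7 was 0.40 Å too long.

B: And the carbon-oxygen bond?

A: Here the path has C9-O8 measuring 1.47 Å at the reactant end of the path, then C9-O8 measuring 1.92 Å at the transition state. The forecast of 2.20 Å for C9-O8 was 0.28 Å too long.

B: Is this a true saddle point, and what moves in its mode?

A: The optimised structure has a single imaginary frequency of 524i cm-1. Of the stretching of the two breaking bonds in the imaginary mode, C2-C7 makes up 38%, and of the stretching of the two breaking bonds in the imaginary mode, C9-O8 makes up 62%.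

B: Lengths are one measure. What about the bonding itself?

A: Then a definition comes in. By bond order is meant the Wiberg bond order in the IAO basis, by charge the IAO charge, at B3LYP-D3(BJ)/def2-SVP. The optimised structure has a bond order of 0.71 for C2-C7 at the transition state and a bond order of 0.46 for C9-O8.

B: And O8-C7, which rises to a double bond in carbon dioxide?

A: That bond stands at a bond order of 1.36 for O8-C7.

B: What of the two ring bonds drawn double in the reactant?

A: Those are C10-C3 and C5-C6, with a bond order of 1.74 for C10-C3 at the transition state and a bond order of 1.68 for C5-C6.

B: How far have the two bonds of the bridge come?

A: C2-C7 has covered 22% of the way to its product bond order, and C9-O8 has covered 48% of the way to its product bond order. At the transition state, C9-O8 is further along than C2-C7.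

B: Is there any intermediate stop on the way?

A: Along the path the bonds change in one stage, and the structure shows a synchronicity of 0.63 at the transition state.

B: Over both bonds, what is the mean?

A: The two breaking bonds have made 35% of their change in bond order on average at the transition state.

B: Where does that place the saddle?

A: The blind forecast that the transition state would be early holds: this is an early transition state. For steps of this kind the more reliable ωB97M-V/def2-TZVP puts the reaction energy about 9 kcal/mol higher than B3LYP-D3(BJ)/def2-TZVP does, which would make it about -49 kcal/mol for this step. ωB97M-V/def2-TZVP also gives this step a barrier of 16.8 kcal/mol.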